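Start with what the drawings show. The dipole `[O-:8][N+:4]#[C:9]c1cccc(F)c1` carries a fluorophenyl ring on C9, with the fluorine meta to that carbon; C9 is joined to N4, and N4 to the terminal oxygen O8, which bears the formal negative charge. The alkene `C/[CH:6]=[CH:3]/C=O` has a methyl group on C6 and a formyl group on C3, trans to each other across C6-C3. In the product `C[C@@H:6]1[C:9](c2cccc(F)c2)=[N:4][O:8][C@H:3]1C=O` the new bond C9-C6 forms and the new bond O8-C3 forms, so a five-membered ring closes with the methyl and formyl groups on neighbouring ring carbons. The reacting atoms at the saddle point form a ring of five atoms, and the enal there is s-cis.

The forecaster reasoned that the formyl group should make the alkene a good partner for the dipole. It thought that the fluorinated aryl group would temper the dipole somewhat, and that the aryl group close to the methyl group would add something to the climb. The forecaster expected the s-cis arrangement to cost a bit extra, yet it would stay within the usual range for additions of this type. The forecaster argued that the reaction should release a good deal of energy because two pi bonds would be traded for two sigma bonds.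

A convention is needed here: barriers are counted from the separated molecules; unless something else is named they are given in electronic energy, in the gas phase, at ωB97M-V/def2-TZVP//B3LYP-D3(BJ)/def2-SVP. For this saddle point the calculation finds a barrier in electronic energy above the separated molecules at ωB97M-V/def2-TZVP//B3LYP-D3(BJ)/def2-SVP in the gas phase that comes to 13.4 kcal/mol. On the height of the climb, the blind forecast of 13.5 kcal/mol for the barrier in electronic energy above the separated molecules at ωB97M-V/def2-TZVP//B3LYP-D3(BJ)/def2-SVP in the gas phase came out 0.1 kcal/mol too high, which counts as a hit. The product side comes out with a -45.6 kcal/mol reaction energy in electronic energy between the separate, relaxed molecules of the two sides at ωB97M-V/def2-TZVP//B3LYP-D3(BJ)/def2-SVP in the gas phase. The blind forecast of -45.0 kcal/mol for the reaction energy in electronic energy between the separate, relaxed molecules of the two sides at ωB97M-V/def2-TZVP//B3LYP-D3(BJ)/def2-SVP in the gas phase came out 0.6 kcal/mol too high, which counts as a hit.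

Now the kind of energy. Zero-point energy is the vibrational energy that a molecule keeps even in its lowest vibrational state. Including it leads to a barrier in electronic energy with zero-point energy above the separated molecules at ωB97M-V/def2-TZVP//B3LYP-D3(BJ)/def2-SVP in the gas phase that comes to 14.5 kcal/mol. The next quantity is a barrier in enthalpy above the separated molecules at ωB97M-V/def2-TZVP//B3LYP-D3(BJ)/def2-SVP in the gas phase that comes to 14.0 kcal/mol. Then comes a barrier in free energy (harmonic, 1 atm) above the separated molecules at ωB97M-V/def2-TZVP//B3LYP-D3(BJ)/def2-SVP in the gas phase that comes to 27.4 kcal/mol. With the other treatment of the low modes one obtains a barrier in free energy (low modes after Grimme, 1 atm) above the separated molecules at ωB97M-V/def2-TZVP//B3LYP-D3(BJ)/def2-SVP in the gas phase that comes to 28.1 kcal/mol. Changing the standard state yields a barrier in free energy (harmonic, 1 M) above the separated molecules at ωB97M-V/def2-TZVP//B3LYP-D3(BJ)/def2-SVP in the gas phase that comes to 25.5 kcal/mol.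

Next, the same geometries with other methods: the barrier in electronic energy above the separated molecules in the gas phase, always with the saddle point and the minima on both sides as optimised at B3LYP-D3(BJ)/def2-SVP, comes to 8.0 kcal/mol at B3LYP-D3(BJ)/def2-SVP, 6.8 kcal/mol at B3LYP-D3(BJ)/6-31G(d), 12.0 kcal/mol at M06-2X/6-31G(d), 11.7 kcal/mol at ωB97X-D/def2-SVP and 13.4 kcal/mol at ωB97M-V/def2-TZVP. Last, the surroundings: going from the gas phase to the SMD (solvation model based on density) continuum model of toluene at B3LYP-D3(BJ)/def2-SVP, in electronic energy, raises the barrier, counted from the separated molecules, by 2.1 kcal/mol, and going from the gas phase to the SMD (solvation model based on density) continuum model of acetonitrile at B3LYP-D3(BJ)/def2-SVP, in electronic energy, raises the barrier, counted from the separated molecules, by 2.0 kcal/mol.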